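`CC[C:9]#[N+:2][N-:6]C.CS[C:1]#[CH:4]`

Across six members of one ring-forming reaction that differ in the group on C1, which quantity changes along with the barrier?

Two bonds have to be made in `CC[C:9]#[N+:2][N-:6]C.CS[C:1]#[CH:4]>>CC[c:9]1[n:2][n:6](C)[cH:4][c:1]1SC`, the methylthio member: C9-C1 forms and N6-C4 forms, and no bond breaks as drawn. Every member starts from the same reactant, `CC[C:9]#[N+:2][N-:6]C`. In it C9 is joined to N2 by a triple bond, N2 carries the positive charge, and N6, bound to N2, carries the negative charge and a methyl group. The partner, here `CS[C:1]#[CH:4]`, holds the triple bond C1-C4, with a hydrogen on C4 and the varied group on C1. The new bonds join the two ends of one reactant to the two ends of the other, C9 to C1 and N6 to C4. Five atoms, C9, N2, N6, C4 and C1, make up the ring of the product, `CC[c:9]1[n:2][n:6](C)[cH:4][c:1]1SC`. Both C9-N2 and C1-C4 are drawn triple in the reactants and lie inside that ring in the product.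

The ring is the same in all six members, and the substituents on C9, N6 and C4 stay the same throughout. The group that varies stands directly on C1, an atom that takes up a new bond, and in the product C1 is the ring atom bonded to C9. Grouped by the atom bound to C1, the members fall into three sets. In the methylthio member that atom is sulfur. In the ethoxy member, `[CH:4]#[C:1]OCC`, it is oxygen. In the other four it is carbon. Two of these have a methylene carbon between C1 and an oxygen: the methoxymethyl member, `[CH:4]#[C:1]COC`, and the hydroxymethyl member, `[CH:4]#[C:1]CO`. The remaining two hold carbon and hydrogen alone: the cyclopropyl member, `[CH:4]#[C:1]C1CC1`, with a three-membered ring bound to C1, and the ethyl member, `C#CCC`, with an open chain.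

How high is the barrier in each set? What follows is electronic energy at ωB97M-V/def2-TZVP on geometries from B3LYP-D3(BJ)/def2-SVP in the gas phase, with each barrier counted from the separated molecules, wherever nothing else is named. Side by side, the barrier in electronic energy above the separated molecules at ωB97M-V/def2-TZVP//B3LYP-D3(BJ)/def2-SVP in the gas phase for the methylthio member, 4.3 kcal/mol, and that for the methoxymethyl member, 5.0 kcal/mol, are about the same. A second comparison puts an oxygen on C1 beside a three-membered ring: the barrier in electronic energy above the separated molecules at ωB97M-V/def2-TZVP//B3LYP-D3(BJ)/def2-SVP in the gas phase for the ethoxy member, 7.1 kcal/mol, is lower than that for the cyclopropyl member, 8.4 kcal/mol. The third sets the open chain beside the carbon that bears a hydroxyl group: the barrier in electronic energy above the separated molecules at ωB97M-V/def2-TZVP//B3LYP-D3(BJ)/def2-SVP in the gas phase for the ethyl member, 8.6 kcal/mol, is higher than that for the hydroxymethyl member, 5.9 kcal/mol. Over all six, the calculation has a range of 4.3 kcal/mol between the lowest and the highest value of the barrier in electronic energy above the separated molecules at ωB97M-V/def2-TZVP//B3LYP-D3(BJ)/def2-SVP in the gas phase in the series.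

Turning to the transition state, by bond order is meant the Wiberg bond order in the IAO basis, by charge the IAO charge, at B3LYP-D3(BJ)/def2-SVP. How far have the two new bonds come there? The transition state is early in all six members. With sulfur on C1, C9-C1 has made 14% of its change in bond order at the transition state of the methylthio member, while N6-C4 has made 16% of its change in bond order. N6-C4 and C9-C1 are about equally far along at the transition state of the methylthio member. With oxygen on C1, C9-C1 has made 17% of its change in bond order at the transition state of the ethoxy member, while N6-C4 has made 13% of its change in bond order. At the transition state of the ethoxy member, C9-C1 and N6-C4 are about equally far along.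

The optimised structures have C9-C1 at 2.43 Å at the transition state of the methylthio member, C9-C1 at 2.38 Å at the transition state of the methoxymethyl member and C9-C1 at 2.39 Å at the transition state of the hydroxymethyl member. The remaining members show C9-C1 at 2.35 Å at the transition state of the cyclopropyl member, C9-C1 at 2.36 Å at the transition state of the ethyl member and C9-C1 at 2.29 Å at the transition state of the ethoxy member. Does the C9-C1 distance at the transition state go along with the barrier?

Among the six members, in seven of the nine pairs that differ in both, the lower barrier in electronic energy above the separated molecules at ωB97M-V/def2-TZVP//B3LYP-D3(BJ)/def2-SVP in the gas phase goes with the longer C9-C1 distance at the transition state, in the other two with the shorter; in three further pairs the barrier differs though that distance does not.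

Next comes the charge on C1, the atom that bears the varied group. In rising order of the charge on C1 at the transition state: the methylthio member, -0.24 e; the hydroxymethyl member, -0.09 e, and the methoxymethyl member, -0.09 e, about the same; the cyclopropyl member, -0.06 e, and the ethyl member, -0.06 e, about the same; the ethoxy member, 0.12 e. Does the charge on C1 at the transition state go along with the barrier?

Among the six members, in ten of the twelve pairs that differ in both, the lower barrier in electronic energy above the separated molecules at ωB97M-V/def2-TZVP//B3LYP-D3(BJ)/def2-SVP in the gas phase goes with the more negative charge on C1 at the transition state, in the other two with the more positive.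

C4, the other end of that triple bond, comes next. In rising order of the charge on C4 at the transition state: the ethoxy member, -0.34 e; the methylthio member, -0.24 e, and the cyclopropyl member, -0.23 e, and the ethyl member, -0.23 e, and the hydroxymethyl member, -0.23 e, and the methoxymethyl member, -0.22 e, about the same.

Now the reaction energies, taken set by set. For the groups bound through sulfur and through oxygen, the calculation has a reaction energy of -113.9 kcal/mol in electronic energy between the separate, relaxed molecules of the two sides at ωB97M-V/def2-TZVP//B3LYP-D3(BJ)/def2-SVP in the gas phase for the methylthio member and a reaction energy of -115.5 kcal/mol in electronic energy between the separate, relaxed molecules of the two sides at ωB97M-V/def2-TZVP//B3LYP-D3(BJ)/def2-SVP in the gas phase for the ethoxy member. The two groups with a methylene carbon between C1 and oxygen come with a reaction energy of -114.6 kcal/mol in electronic energy between the separate, relaxed molecules of the two sides at ωB97M-V/def2-TZVP//B3LYP-D3(BJ)/def2-SVP in the gas phase for the methoxymethyl member and a reaction energy of -114.5 kcal/mol in electronic energy between the separate, relaxed molecules of the two sides at ωB97M-V/def2-TZVP//B3LYP-D3(BJ)/def2-SVP in the gas phase for the hydroxymethyl member. The two groups of carbon and hydrogen alone come with a reaction energy of -111.6 kcal/mol in electronic energy between the separate, relaxed molecules of the two sides at ωB97M-V/def2-TZVP//B3LYP-D3(BJ)/def2-SVP in the gas phase for the cyclopropyl member and a reaction energy of -110.9 kcal/mol in electronic energy between the separate, relaxed molecules of the two sides at ωB97M-V/def2-TZVP//B3LYP-D3(BJ)/def2-SVP in the gas phase for the ethyl member. Does the reaction energy go along with the barrier?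

Among the six members, in eight of the nine pairs that differ in both, the lower barrier in electronic energy above the separated molecules at ωB97M-V/def2-TZVP//B3LYP-D3(BJ)/def2-SVP in the gas phase goes with the lower reaction energy between the separate, relaxed molecules of the two sides, in the other one with the higher; in three further pairs the barrier differs though the reaction energy does not.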